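Let us start with what the forecaster had on the board: the two structures, the bonds that change, the level, the medium and the question. It had no number of the calculation. We draw the same two molecules here. Partner A is `COc1ccccc1[S:1]C`, which bears S1, and partner B is `C[C:6](=[O:7])[O:8][OH:3]`, which bears H3, O3, C6, O7 and O8.

S1 carries a methyl group and an aryl ring, and that ring has a methoxy group ortho to the sulfur. In partner B, O3 stands between O8 and H3, and C6 carries a methyl group, O7 and O8. Reading the drawing from left to right, S1-O3 and H3-O7 form, while O3-H3 and O3-O8 break.

The forecaster reasoned that the methyl and aryl groups would make S1 a soft nucleophile. It reasoned that the methoxy group would feed additional density toward sulfur. The forecaster concluded that a good nucleophile meeting a weak oxygen-oxygen bond should attack easily. Such a willing sulfur should also give an early transition state. The forecaster expected O3-O8 to be stretched only moderately at that point. It expected H3 to have only begun its move, with the bond to O3 largely intact and H3-O7 still open.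

We turn to the calculation and begin with the saddle point. It has a single imaginary frequency of 321i cm-1, and the path has a single stage. What moves in that mode? Of the stretching of the four forming and breaking bonds in the imaginary mode, S1-O3 makes up 50%; of the stretching of the four forming and breaking bonds in the imaginary mode, O3-O8 makes up 48%.

Now the geometry, one bond at a time. The peroxide link runs from O3-O8 at 1.43 Å at the reactant end of the path to O3-O8 at 1.86 Å at the transition state. The forecast of 1.85 Å for O3-O8 came out 0.01 Å too short, which counts as a hit.

On the proton's side, the optimised structure has H3-O7 at 1.72 Å, on the way to H3-O7 at 1.02 Å at the product end of the path. The blind forecast of 1.75 Å for H3-O7 at the transition state came out 0.03 Å too long, which counts as a hit. The bond that H3 must leave runs from O3-H3 at 0.99 Å at the reactant end of the path to O3-H3 at 1.00 Å at the transition state. Sulfur and oxygen meet with S1-O3 at 2.12 Å, on the way to S1-O3 at 1.54 Å at the product end of the path.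

Lengths alone give us no common scale, so we switch to a measure that lets us compare the four bonds. The charges are IAO charges and the bond orders are of Wiberg's kind, in the IAO basis, at B3LYP-D3(BJ)/def2-SVP. At the saddle point we read a bond order of 0.45 for S1-O3 at the transition state and a bond order of 0.47 for O3-O8. How far has each bond come? S1-O3 has covered 39% of the way to its product bond order, and O3-O8 has covered 51% of the way to its product bond order. On the proton's side, H3-O7 has covered 18% of the way to its product bond order, and O3-H3 has covered 7% of the way to its product bond order. On average the four forming and breaking bonds stand at 29% of their change in bond order. The blind forecast that the transition state would be early holds: the saddle point is early.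

As for the sequence, along the path O3-O8 changes before H3-O7, and along the path H3-O7 and O3-H3 change together. Next we look at the charge at the two ends of the transfer. The sulfur atom has 0.18 e on S1 at the reactant end of the path and then 0.51 e on S1 at the transition state. The leaving oxygen has -0.20 e on O8 at the reactant end of the path and then -0.35 e on O8 at the transition state. The frontier orbitals belong on the board as well: the gap from the HOMO of partner A to the LUMO of partner B at B3LYP-D3(BJ)/def2-SVP, 5.0 eV, is smaller than the gap from the HOMO of partner B to the LUMO of partner A at B3LYP-D3(BJ)/def2-SVP, 7.6 eV.

That leaves the energy, which we have kept for the end. Barriers are counted from the complex of the two partners; unless something else is named they are given in electronic energy, in the gas phase, at M06-2X/def2-TZVP//B3LYP-D3(BJ)/def2-SVP. Over the whole step, the calculation arrives at a reaction energy in electronic energy between the minima at the two ends of the path at M06-2X/def2-TZVP//B3LYP-D3(BJ)/def2-SVP in the gas phase that comes to -45.2 kcal/mol. Which partner pays for reaching the saddle point? The electronic distortion energy of partner B at B3LYP-D3(BJ)/def2-SVP in the gas phase, 28.1 kcal/mol, is larger than that of partner A, 1.4 kcal/mol. Against that cost stands an electronic interaction energy of -26.9 kcal/mol between the two distorted partners at the transition state at B3LYP-D3(BJ)/def2-SVP in the gas phase.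

And how high is the barrier itself? On the geometries optimised at B3LYP-D3(BJ)/def2-SVP, the saddle point's and those of the minima on both sides, the barrier in electronic energy above the complex of the two partners in the gas phase comes to 15.7 kcal/mol at B3LYP-D3(BJ)/def2-SVP, 14.4 kcal/mol at B3LYP-D3(BJ)/6-31G(d), 18.6 kcal/mol at PBE0-D3(BJ)/def2-SVP, 21.2 kcal/mol at ωB97X-D/def2-TZVP and 24.8 kcal/mol at M06-2X/def2-TZVP. The blind forecast of 12.0 kcal/mol for the barrier in electronic energy above the complex of the two partners at M06-2X/def2-TZVP//B3LYP-D3(BJ)/def2-SVP in the gas phase came out 12.8 kcal/mol too low.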